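How high is the climb in this step, and which of the new bonds is out in front at the top?

The reaction as drawn is `C1COC(C[C:1]#[CH:3])O1.C1CO[BH:4]O1>>C1COC(C/[CH:1]=[CH:3]/[B:4]2OCCO2)O1`. The step drawn here, read from left to right, is a hydroboration of an alkyne by a free monomeric borane, boron and hydrogen adding to one side over four centres. Partner A is `[CH:3]#[C:1]CC1OCCO1`, which bears C1 and C3, and partner B is `[BH:4]1OCCO1`, which bears B4 and H4.

Start with what the drawing shows. C3 is the end carbon of the triple bond and bears a hydrogen of its own, and C1 is the inner carbon, with a methylene group on it. That methylene group leads to a five-membered ring holding two oxygens. Partner B is also a five-membered ring with two oxygens. In it, B4 sits between the two oxygens and bears H4. Two new bonds have to form, C3-B4 and C1-H4, and one has to break, B4-H4, while the triple bond becomes a double bond. Does boron get its grip on carbon in step with the hydrogen's move? Which partner gives up electrons, and what does each one pay to bend into shape?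

Take the top of the path. The optimised structure there has C3-B4 at 1.74 Å and C1-H4 at 1.70 Å and B4-H4 at 1.27 Å at the transition state. The finished bonds are C3-B4 at 1.54 Å at the product end of the path and C1-H4 at 1.10 Å, and partner B starts with B4-H4 at 1.20 Å at the reactant end of the path.

How far has each bond come? For this question, the charges are IAO charges and the bond orders are of Wiberg's kind, in the IAO basis, at B3LYP-D3(BJ)/def2-SVP. C3-B4 stands at 55% of its change in bond order at the transition state, and C1-H4 stands at 18% of its change in bond order. B4-H4 stands at 31% of its change in bond order. At the transition state, C3-B4 is further along than C1-H4, and at the transition state, C3-B4 is further along than B4-H4. On average the three forming and breaking bonds stand at 34% of their change in bond order at the transition state, and this is an early transition state. The path runs in one stage.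

Which motion carries the structure over the top? The saddle point has a single imaginary frequency of 673i cm-1, and of the stretching of the three forming and breaking bonds in the imaginary mode, C1-H4 makes up 83%.

Which partner gives electrons? Partner A has given up 0.23 e of charge at the transition state, and partner B has taken up 0.23 e of charge at the transition state. On the orbital side, the gap from the HOMO of partner A to the LUMO of partner B at B3LYP-D3(BJ)/def2-SVP, 7.9 eV, is smaller than the gap from the HOMO of partner B to the LUMO of partner A at B3LYP-D3(BJ)/def2-SVP, 8.8 eV.

Now the cost. What follows is electronic energy at ωB97M-V/def2-TZVP on geometries from B3LYP-D3(BJ)/def2-SVP in the gas phase, with each barrier counted from the complex of the two partners, wherever nothing else is named. The calculation puts the step at a barrier of 42.1 kcal/mol at ωB97M-V/def2-TZVP//B3LYP-D3(BJ)/def2-SVP in the gas phase, in electronic energy, above the complex of the two partners.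

What does it take to bend each partner into shape? The electronic distortion energy of partner A at B3LYP-D3(BJ)/def2-SVP in the gas phase, 10.1 kcal/mol, is smaller than that of partner B, 28.7 kcal/mol. The bent partners then meet with an electronic interaction energy of -6.3 kcal/mol between the two distorted partners at the transition state at B3LYP-D3(BJ)/def2-SVP in the gas phase.

And where does the step end? The path closes with a -41.0 kcal/mol reaction energy at ωB97M-V/def2-TZVP//B3LYP-D3(BJ)/def2-SVP in the gas phase, in electronic energy, between the minima at the two ends of the path.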